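`C[C:2](C)=[N+:4](c1ccccc1)[BH3-:9]>>C[CH:2](C)[N:4](c1ccccc1)[BH2:9]`

`C[C:2](C)=[N+:4](Cc1ccccc1)[BH3-:9]>>C[CH:2](C)[N:4](Cc1ccccc1)[BH2:9]`

The two reactions shown share their class: either one, taken from left to right as drawn, is a hydride shift from boron to carbon in the Lewis adduct of a borane and an imine.

Both reactions share the same reacting atoms, C2, N4, B9 and H9, and in both C2 bears two methyl groups. On the left-hand side of the phenyl member and of the benzyl member stands one adduct molecule: C2 is joined to N4 by a double bond, N4 carries a positive formal charge, and B9, bonded to N4, carries a negative formal charge and three hydrogens, H9 among them. On the right-hand side stands a neutral molecule in which C2 bears the former H9 and B9 bears two hydrogens, and neither N4 nor B9 has a formal charge. The H9-C2 bond is new on the right-hand side. The B9-H9 bond is gone, and C2-N4 drops to a single bond. The one group that differs is the substituent on N4, and it stands there on both sides of each reaction, on an atom whose bonds change and next to C2 and B9. In the phenyl member a ring carbon of the phenyl group is bonded directly to N4. In the benzyl member a methylene carbon is bonded to N4 and carries the phenyl ring, which places that ring one atom away from N4.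

Lower means more negative or less positive, and a lower member is named only where the two differ by more than 1.0 kcal/mol; gas phase and electronic energy are common to the four reaction energies; one definition serves both members: right-hand side less left-hand side, taken between the reactant and the product, each at its lowest located minimum; at neither level is a structure relaxed again: reactants and products stand as optimised at B3LYP-D3(BJ)/def2-SVP. At M06-2X/def2-TZVP the reaction energy of the phenyl member is -25.4 kcal/mol and that of the benzyl member -24.0 kcal/mol; the difference comes to 1.4 kcal/mol, and the lower value belongs to the phenyl member. Taken at ωB97M-V/def2-TZVP, the reaction energy is -24.2 kcal/mol in the phenyl member's case and -23.2 kcal/mol in the benzyl member's: too close to call, the difference being 1.0 kcal/mol. On paper, the benzyl member's reaction forwards and the phenyl member's backwards add up to an exchange, whose energy is the benzyl member's reaction energy less the phenyl member's. The phenyl member's reaction energy shifts by +1.2 kcal/mol between M06-2X/def2-TZVP and ωB97M-V/def2-TZVP; the benzyl member's shifts by +0.8 kcal/mol; the difference reads +1.4 kcal/mol at M06-2X/def2-TZVP and +1.0 kcal/mol at ωB97M-V/def2-TZVP and so changes by 0.4 kcal/mol. For 115 pairs from 80 reactions of the class, one reaction energy shifts by 0.6 kcal/mol and a pair's difference by 0.2 kcal/mol (median sizes); in eight pairs out of ten the difference changes by 0.4 kcal/mol at most; for the 82 pairs that can be ranked at M06-2X/def2-TZVP, the ranking at ωB97M-V/def2-TZVP is the same in 78, reversed in none and too close to call in 4; that count includes this pair. If a further pair from the class is to be judged, the difference at ωB97M-V/def2-TZVP can be put equal to the one at M06-2X/def2-TZVP, a rule that is off by 0.4 kcal/mol or less eight times out of ten; the ranking is kept in 78 of 82 ranked pairs; for a single reaction energy the median shift is 0.6 kcal/mol, two times the difference's 0.2 kcal/mol or more; what is measured is the change of level, not the error of either level. This pair's own difference changes by 0.4 kcal/mol between the two settings, within the rule's 0.4 kcal/mol; at M06-2X/def2-TZVP the lower reaction energy belongs to the phenyl member; at ωB97M-V/def2-TZVP the call is too close.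

How often such an estimate holds was counted on some computed cases of the class; for further cases it may hold less often.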